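The vinyl member is `C=C[N:2]=[N+:6]=[N-:7].Fc1cccc([C:4]#[CH:8])c1>>C=C[n:2]1[n:6][n:7][c:4](-c2cccc(F)c2)[cH:8]1`, and the methyl member is `C[N:2]=[N+:6]=[N-:7].Fc1cccc([C:4]#[CH:8])c1>>C[n:2]1[n:6][n:7][c:4](-c2cccc(F)c2)[cH:8]1`.

As drawn, from left to right, either reaction is a 1,3-dipolar cycloaddition of an azide to an alkyne.

The single change: the vinyl member carries a vinyl group on N2 of the azide, and the methyl member carries a methyl group on that same atom. Everything else in the two drawings is shared. Each azide is a chain of three nitrogens, N2, N6 and N7, drawn with two adjacent double bonds, a formal plus charge on the central N6 and a formal minus charge on the terminal N7. The partner in both members is the same molecule, a terminal alkyne: C8 carries a hydrogen and C4 carries a phenyl ring, with a fluorine meta to the point where C4 is attached. Two bonds form, N2-C8 and N7-C4. As drawn, no bond breaks. The changed group stands directly on N2, one of the atoms where a new bond forms. The products are triazoles, five-membered rings that run N2, N6, N7, C4, C8 and back to N2. In each product, the fluorinated phenyl ring stays on C4, the hydrogen on C8, and the member's own group on N2.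

The geometries come from B3LYP-D3(BJ)/def2-SVP for both levels; which barrier is the lower is said only for gaps over 1.0 kcal/mol; either member's barrier starts from the separated molecules; every barrier below is an electronic energy in the gas phase.

At B3LYP-D3(BJ)/def2-SVP the barrier is 15.2 kcal/mol for the vinyl member and 14.8 kcal/mol for the methyl member; at 0.4 kcal/mol apart the two are too close to call.

At ωB97M-V/def2-TZVP the calculation gives 21.5 kcal/mol for the vinyl member and 20.2 kcal/mol for the methyl member; the gap is 1.3 kcal/mol, and the lower barrier is the methyl member's.

Set against B3LYP-D3(BJ)/def2-SVP, ωB97M-V/def2-TZVP moves the vinyl member's barrier by +6.3 kcal/mol and the methyl member's by +5.4 kcal/mol; taken as the methyl member's barrier less the vinyl member's, the gap is -0.4 kcal/mol at B3LYP-D3(BJ)/def2-SVP and -1.3 kcal/mol at ωB97M-V/def2-TZVP, a move of 0.9 kcal/mol.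

Over 420 counted pairs, made of 327 reactions of this class, the sizes of the moves have these medians: 6.0 kcal/mol for a barrier, 0.4 kcal/mol for a gap; for eight of ten gaps the move is 0.7 kcal/mol or less; among the 226 pairs with a called gap at B3LYP-D3(BJ)/def2-SVP the order is the same at ωB97M-V/def2-TZVP for 192, the other way round for 1 and too close to call for 33; this pair is one of those counted.

Turning to a further pair of the class, the gap at B3LYP-D3(BJ)/def2-SVP stands for the gap at ωB97M-V/def2-TZVP, give or take 0.7 kcal/mol in eight cases of ten; the barriers themselves move at least twice as far: 6.0 kcal/mol in the median against 0.4 kcal/mol; these numbers leave aside how near either level comes to the truth.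

This pair's own move of the gap, 0.9 kcal/mol, lies beyond the 0.7 kcal/mol that covers eight cases of ten; at B3LYP-D3(BJ)/def2-SVP the two are too close to call; at ωB97M-V/def2-TZVP the methyl member has the lower barrier.

How often such an estimate holds was counted on some computed cases of the class; for further cases it may hold less often.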